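The bonds to be made and broken are read from the labelled reaction `FC(F)(F)OC[C:5]#[CH:2].C[S:8][OH:1]>>C[S@@:8](/[CH:2]=[CH:5]/COC(F)(F)F)=[O:1]`. C5-H1 forms, C2-S8 forms and O1-H1 breaks. H1 thus moves from O1 to C5, while S8 attaches to C2, the terminal carbon of the triple bond. C5-C2 is drawn triple on the left and double on the right, and S8-O1 goes from single to double. S8 keeps its methyl group and stays joined to O1, and C5 keeps the methylene group, whose oxygen bears the trifluoromethyl group.

The step drawn here, read from left to right, is a syn addition of a sulfenic acid to an alkyne over five centres, giving the vinyl sulfoxide.

Several questions are open. How high is the saddle point of this step? From which starting point is that height counted, given two partners that can meet in a complex? How far does the number move when the same geometries are evaluated at other levels? And where does the step end in energy?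

Unless something else is named, barriers are counted from the separated molecules and given in electronic energy, in the gas phase, at ωB97M-V/def2-TZVP//B3LYP-D3(BJ)/def2-SVP. In the calculation, `C#CCOC(F)(F)F` and `CSO`, taken as two molecules apart, face a barrier of 11.0 kcal/mol in electronic energy above the separated molecules at ωB97M-V/def2-TZVP//B3LYP-D3(BJ)/def2-SVP in the gas phase. The reactant end of the path, however, is a minimum of its own: the complex of the two partners. The same saddle point presents a barrier of 16.4 kcal/mol in electronic energy above the complex of the two partners at ωB97M-V/def2-TZVP//B3LYP-D3(BJ)/def2-SVP in the gas phase. How far apart do the two zeros lie for the level of the geometries? Counted from the complex of the two partners the barrier in electronic energy at B3LYP-D3(BJ)/def2-SVP in the gas phase is 8.6 kcal/mol higher than counted from the separated molecules. One caution: in a basis of this size each partner borrows the other's basis functions once the two are close, which lowers the complex and the transition state by a few kcal/mol against the separated molecules (basis-set superposition).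

The next matter is the level of theory. The geometries now stay fixed, and only the evaluation of the energy changes. The barrier in electronic energy above the separated molecules in the gas phase, always with the saddle point and the minima on both sides as optimised at B3LYP-D3(BJ)/def2-SVP, comes to 5.5 kcal/mol at B3LYP-D3(BJ)/def2-SVP, 11.4 kcal/mol at B3LYP/6-31G(d), 7.2 kcal/mol at B3LYP-D3(BJ)/def2-TZVP, 11.3 kcal/mol at M06-2X/def2-TZVP and 11.0 kcal/mol at ωB97M-V/def2-TZVP. Each of these values can be set against the one from the level of the geometries. Taken one at a time, from B3LYP-D3(BJ)/def2-SVP to B3LYP-D3(BJ)/def2-TZVP//B3LYP-D3(BJ)/def2-SVP the barrier, counted from the separated molecules, rises by 1.7 kcal/mol; both barriers are in electronic energy in the gas phase. Likewise, from B3LYP-D3(BJ)/def2-SVP to B3LYP/6-31G(d)//B3LYP-D3(BJ)/def2-SVP the barrier, counted from the separated molecules, rises by 5.9 kcal/mol; both barriers are in electronic energy in the gas phase. And from B3LYP-D3(BJ)/def2-SVP to M06-2X/def2-TZVP//B3LYP-D3(BJ)/def2-SVP the barrier, counted from the separated molecules, rises by 5.8 kcal/mol; both barriers are in electronic energy in the gas phase.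

What remains is the end of the path, where the vinyl sulfoxide `C[S@](=O)/C=C/COC(F)(F)F` stands. The geometry's own level gives a -20.4 kcal/mol reaction energy in electronic energy between the minima at the two ends of the path at B3LYP-D3(BJ)/def2-SVP in the gas phase. The path closes with a -28.8 kcal/mol reaction energy in electronic energy between the minima at the two ends of the path at ωB97M-V/def2-TZVP//B3LYP-D3(BJ)/def2-SVP in the gas phase.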